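In `C=[C:7]([C:1](=O)O)/[C:3](N)=[CH:2]/N>>C=[C:7]=[C:3](N)[CH:2](N)[C:1](=O)O`, C1-C2 has to form and C1-C7 has to break. By its class are meant the steps of two public data sets, computed anew, that share its pattern of bonds formed, broken and changed in order between the same elements.

What is the reactant? It is an open chain of four carbon atoms, a diene: a methylene end is double-bonded to C7, C7 is singly bonded to C3, and C3 is double-bonded to C2. The chain carries three groups and one hydrogen on its reacting atoms.

What sits at the reacting atoms? C7 bears the carboxylic acid group, and C1 is the carbon of that group, joined to C7, to a carbonyl oxygen and to a hydroxyl group. C3 bears an amino group. C2 bears a second amino group and one hydrogen.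

Which atom changes its partner? C1 does: it is bound to C7 in the reactant and to C2 in the product, and it takes both of its oxygen atoms along. The amino groups stay on C3 and C2, and the hydrogen stays on C2.

What becomes of the double bonds? C3-C2 drops to a single bond. C3-C7 rises to a double bond. The double bond between C7 and the methylene end stands on both sides of the arrow.

How many atoms does the change involve at the saddle point? The reacting atoms C1, C2, C3 and C7 form a ring of four atoms there.

What is new in the product? It is an allene, with C7 carrying two double bonds and no other group, and C2 has become a saturated carbon bearing the carboxylic acid group.

On geometries from B3LYP-D3(BJ)/def2-SVP throughout: electronic energies in the gas phase, with barriers from the minimum at the reactant end of the path. The barrier of this step: 64.2 kcal/mol at B3LYP/def2-SVP; 64.1 kcal/mol at B3LYP-D3(BJ)/def2-SVP; the move, -0.1 kcal/mol. The class's own record, 808 steps computed alike: a median move of -0.4 kcal/mol, eight of ten from -1.4 kcal/mol to +0.4 kcal/mol: this step lies inside that span. Between B3LYP/def2-SVP and B3LYP-D3(BJ)/def2-SVP the class's median move is small, -0.4 kcal/mol: on a next step of this class computed alike it is the allowance that counts: 1.0 kcal/mol around the barrier at B3LYP/def2-SVP with the median added, as in eight of ten or more of these steps. This step's own sum, 63.8 kcal/mol, misses its barrier at B3LYP-D3(BJ)/def2-SVP by 0.3 kcal/mol: within the allowance; without the median added the miss is 0.1 kcal/mol; this step is one of the 808 steps counted.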